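`O=[c:2]1[o:7][n:3][c:9](-[c:6]2ccccc2Cc2ccccc2)[o:1]1>>O=[C:2]=[O:7].c1ccc(Cc2cccc[c:6]2[N:3]=[C:9]=[O:1])cc1`

`O=[c:2]1[o:7][n:3][c:9](-[c:6]2ccccc2C(F)(F)F)[o:1]1>>O=[C:2]=[O:7].FC(F)(F)c1cccc[c:6]1[N:3]=[C:9]=[O:1]`

The pair shown is made of two reactions of a single class: from left to right as drawn, a loss of carbon dioxide from a dioxazolone to an isocyanate (the Lossen type) each time.

The benzyl member and the trifluoromethyl member start from the same five-membered ring, a dioxazolone made of C2, O7, N3, C9 and O1, with C2 carrying a carbonyl oxygen outside the ring and C9 joined to C6 of a benzene ring. The bonds that change are the same in both members. On the right-hand side of each stand two molecules: carbon dioxide, built from C2, O7 and that carbonyl oxygen, and an aryl isocyanate, in which C6 of the benzene ring carries the chain N3, C9, O1.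

Reading across from left to right, C6-N3 forms, a bond the left-hand side does not have: the nitrogen is now attached directly to the benzene ring. C6-C9 breaks, and C9 no longer holds the aryl group. N3-O7 breaks and C2-O1 breaks, and with them the five-membered ring is gone. C9-O1 rises to a double bond, and O7-C2 rises to a double bond.

The one group that differs stands on the benzene ring: a benzyl group in the benzyl member, a trifluoromethyl group in the trifluoromethyl member. On both sides of the reaction it is attached to the ring carbon next to C6. C6 is an atom whose bonds change; the carbon bearing the group is not.

Only the medium changes; the reaction energies stay electronic and at B3LYP-D3(BJ)/def2-SVP; structures are not part of the comparison: reactants and products are the gas-phase ones in both media; a reaction energy is, for both members, the difference between the separate, relaxed molecules of the two sides, left-hand side subtracted from right-hand side; a difference of 1.0 kcal/mol or less is too close to call; above that, the lower reaction energy is the more negative or less positive one.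

The benzyl member's reaction energy in the gas phase amounts to -42.9 kcal/mol, the trifluoromethyl member's to -46.4 kcal/mol; the two differ by 3.5 kcal/mol, with the trifluoromethyl member the lower.

In a conductor-like polarizable continuum model of toluene the benzyl member shows a reaction energy of -42.5 kcal/mol, the trifluoromethyl member one of -45.4 kcal/mol; the two differ by 2.9 kcal/mol, with the trifluoromethyl member the lower.

On paper, the trifluoromethyl member's reaction forwards and the benzyl member's backwards add up to an exchange, whose energy is the trifluoromethyl member's reaction energy less the benzyl member's.

The step from the gas phase to the conductor-like model of toluene changes the reaction energy of the benzyl member by +0.4 kcal/mol and that of the trifluoromethyl member by +1.0 kcal/mol; that takes the difference from -3.5 kcal/mol to -2.9 kcal/mol: a change of 0.6 kcal/mol.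

Within the class (269 counted pairs from 190 reactions), 0.1 kcal/mol is the median size of a difference's change, 0.6 kcal/mol that of a reaction energy's shift; in eight pairs out of ten the change is 0.3 kcal/mol or less; ranking is possible in the gas phase for 104 pairs: in the conductor-like model of toluene the ranking comes out the same in 100, opposite in none, too close to call in 4; this pair is part of that count.

On a further pair from this class, the difference in the conductor-like model of toluene can be put equal to the one in the gas phase, a rule that is off by 0.3 kcal/mol or less eight times out of ten; in 100 of the 104 ranked pairs the lower member stays the same; for a single reaction energy the median shift is 0.6 kcal/mol, two times the difference's 0.1 kcal/mol or more; the 0.3 kcal/mol reflects how the differences scatter, not how accurate the continuum model is.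

This pair: a change of 0.6 kcal/mol in the difference, outside the 0.3 kcal/mol that covers eight pairs in ten; the trifluoromethyl member stays the lower member, in the gas phase and in the conductor-like model of toluene.

How often such an estimate holds was counted on some computed cases of the class; for further cases it may hold less often.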